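What a forecaster could see of this step was limited to the structures, the bonds that change, the level of theory, the medium and the question asked. It could see no number from the calculation, neither an energy nor a distance nor a bond order. The step as drawn is `C/[N:8]=[C:5](\c1ccc(C#N)cc1)[O:7][c:2]1ccccc1>>C[N:8]([C:5](c1ccc(C#N)cc1)=[O:7])[c:2]1ccccc1`. The step drawn here, read from left to right, is a Chapman rearrangement.

On the left, the unsubstituted phenyl ring is bound through C2 to O7, and O7 is bound to C5. C5 also carries a benzene ring with a cyano group in the para position, and it is double-bonded to N8, which bears a methyl group. On the right, C2 is bound to N8, and C5 is double-bonded to O7. The phenyl ring has therefore moved from O7 to N8, and C5 stays bound to both of these atoms on each side. C2-N8 forms and C2-O7 breaks. In the same step, O7-C5 rises to a double bond and C5-N8 drops to a single bond.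

The forecaster pictured an attack of the nitrogen lone pair on C2 with the loss of O7 in one concerted event. It reasoned that the cyclic arrangement of N8, C5, O7 and C2 would force poor orbital alignment. The forecaster argued that the plain migrating ring would give negative charge at C2 no support. It reasoned that the cyano group would make N8 a weaker nucleophile and push the barrier upward. The forecaster assumed that the methyl group on N8 would do little. The forecaster concluded with one figure for the barrier. It judged that C2 would become roughly tetrahedral at the transition state. The forecaster inferred a fairly symmetric arrangement at C2 and guessed one stretched length each for C2-N8 and C2-O7. The forecaster reasoned that the pull toward the product would be strong, and it expected the tight geometry to keep the transition state central.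

What follows is electronic energy at M06-2X/def2-TZVP on geometries from B3LYP-D3(BJ)/def2-SVP in the gas phase wherever nothing else is named, with each barrier counted from the minimum at the reactant end of the path. How high is the climb to the saddle point? Computed for this step, it comes out as a 44.3 kcal/mol barrier in electronic energy above the minimum at the reactant end of the path at M06-2X/def2-TZVP//B3LYP-D3(BJ)/def2-SVP in the gas phase. The blind forecast of 38.0 kcal/mol for the barrier in electronic energy above the minimum at the reactant end of the path at M06-2X/def2-TZVP//B3LYP-D3(BJ)/def2-SVP in the gas phase lies 6.3 kcal/mol under the calculated value. Next comes a reaction energy of -15.6 kcal/mol in electronic energy between the minima at the two ends of the path at M06-2X/def2-TZVP//B3LYP-D3(BJ)/def2-SVP in the gas phase.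

What lies between the two ends? The path has a single stage, and the saddle point on it has a single imaginary frequency of 611i cm-1. For the bond that forms, the optimised product has C2-N8 at 1.43 Å at the product end of the path, and the saddle point has C2-N8 at 1.84 Å at the transition state. The forecast of 1.95 Å for C2-N8 is 0.11 Å longer than the calculated value and counts as a hit. For the bond that breaks, the optimised reactant has C2-O7 at 1.39 Å at the reactant end of the path, and the saddle point has C2-O7 at 1.71 Å at the transition state. The forecast of 1.92 Å for C2-O7 is 0.21 Å longer than the calculated value. Of the stretching of the two forming and breaking bonds in the imaginary mode, C2-N8 makes up 45%.

Distances are one measure of the saddle point, and the electrons give another. By bond order is meant the Wiberg bond order in the IAO basis, by charge the IAO charge, at B3LYP-D3(BJ)/def2-SVP. The two bonds at C2 show a bond order of 0.50 for C2-N8 at the transition state and a bond order of 0.56 for C2-O7. In the chain through C5, the same structure shows a bond order of 1.26 for O7-C5 and a bond order of 1.54 for C5-N8. The atoms that trade the phenyl ring can be followed as well. N8 carries -0.32 e on N8 at the reactant end of the path and then -0.23 e on N8 at the transition state. O7 carries -0.32 e on O7 at the reactant end of the path and then -0.40 e on O7 at the transition state.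

How far have the bonds at C2 come? C2-N8 has covered 50% of the way to its product bond order, and C2-O7 has covered 42% of the way to its product bond order. The two forming and breaking bonds have made 46% of their change in bond order on average, and the calculation assigns a synchronicity of 0.91 at the transition state. Concerning the place of the saddle point along the path, the blind forecast that the transition state would be central holds: the transition state is central.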